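In this case the forecaster worked from the drawn structures, the bonds that change, the level of theory, the medium and the question asked. Energies, distances, bond orders and charges lay outside its view, and those belong to the calculation alone. What could be read off begins with the reaction itself, `[CH:2]#[N+:1][S-:7].c1coc([C:9]2=[CH:6]CCCC2)n1>>c1coc([C@@:9]23CCCC[C@@H:6]2[S:7][N:1]=[CH:2]3)n1`. As drawn, from left to right, this step is a 1,3-dipolar cycloaddition of a nitrile sulfide to an alkene. Partner A is `[CH:2]#[N+:1][S-:7]`, which bears N1, C2 and S7, and partner B is `[CH:6]1=[C:9](c2ncco2)CCCC1`, which bears C6 and C9.

Partner A is an open chain of three heavy atoms, drawn with a positive charge on N1, a negative charge on S7 and a triple bond between C2 and N1. Partner B is a six-membered carbocycle with one double bond, between C9 and C6. C9 carries the oxazole ring, while C6 carries one hydrogen. Two bonds form, C2-C9 and S7-C6, and C9-C6 drops to a single bond. The link between C2 and N1 is drawn triple on the left and double on the right. The product holds a five-membered ring fused to the six-membered one. C9 ends up bonded to four carbons.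

The forecaster reasoned that the substitution at C9 would keep C2-C9 relatively long at the transition state. It argued that a forming carbon-sulfur bond should be long by nature. Turning to the barrier, the forecaster thought the dipole reactive toward ordinary alkenes. It expected conjugation of the trisubstituted alkene with the heterocycle to raise the cost somewhat. It also expected the bending of the dipole to add to that cost. The forecaster concluded that long forming bonds and little disruption of the alkene geometry would place the transition state early on the path.

The calculation locates a saddle point with a single imaginary frequency of 380i cm-1, and the path has a single stage. Its geometry has a C2-C9 distance of 2.15 Å at the transition state. The forecast of 2.30 Å for C2-C9 came out 0.15 Å too long, which counts as a hit. On the sulfur side the optimised structure has an S7-C6 distance of 2.75 Å. The forecast of 2.50 Å for S7-C6 came out 0.25 Å too short. At the product minimum both bonds are closed, with a C2-C9 distance of 1.53 Å at the product end of the path and an S7-C6 distance of 1.86 Å. The motion over the saddle point involves both of them: of the stretching of the two forming bonds in the imaginary mode, C2-C9 makes up 81%, and of the stretching of the two forming bonds in the imaginary mode, S7-C6 makes up 19%.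

How far have the bonds come? Here by bond order is meant the Wiberg bond order in the IAO basis, by charge the IAO charge, at B3LYP-D3(BJ)/def2-SVP. The transition state has C2-C9 with a bond order of 0.32 at the transition state and S7-C6 with a bond order of 0.30. Beside these stand C2-N1 with a bond order of 2.21 and C9-C6 with a bond order of 1.48. Put as progress, C2-C9 stands at 33% of its change in bond order, and S7-C6 stands at 32% of its change in bond order. Over the pair, the two forming bonds have made 32% of their change in bond order on average. The blind forecast that the transition state would be early holds: this is an early transition state.

Along the same stretch of path, the sulfur atom has -0.12 e on S7 at the reactant end of the path and 0.02 e on S7 at the transition state. The two reacting molecules carry a net charge of -0.01 e on partner A at the transition state and a net charge of 0.01 e on partner B at the transition state.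

The energies remain, and unless something else is named, an energy here is an electronic energy at ωB97M-V/def2-TZVP on geometries from B3LYP-D3(BJ)/def2-SVP in the gas phase, and a barrier is counted from the complex of the two partners. The balance at the saddle point opens with an electronic distortion energy of partner A of 17.7 kcal/mol at B3LYP-D3(BJ)/def2-SVP in the gas phase. Next comes an electronic distortion energy of partner B of 8.3 kcal/mol at B3LYP-D3(BJ)/def2-SVP in the gas phase. Against these stands an electronic interaction energy of -19.1 kcal/mol between the two distorted partners at the transition state at B3LYP-D3(BJ)/def2-SVP in the gas phase. The 17.7 kcal/mol of electronic energy to distort partner A, the 8.3 kcal/mol of electronic energy to distort partner B and the electronic interaction energy of -19.1 kcal/mol between them add up to the barrier of 6.9 kcal/mol in electronic energy above the separated molecules at B3LYP-D3(BJ)/def2-SVP in the gas phase. Across the whole step the calculation gives a reaction energy of -39.2 kcal/mol in electronic energy between the minima at the two ends of the path at ωB97M-V/def2-TZVP//B3LYP-D3(BJ)/def2-SVP in the gas phase. The climb to the saddle point comes out as an 18.9 kcal/mol barrier in electronic energy above the complex of the two partners at ωB97M-V/def2-TZVP//B3LYP-D3(BJ)/def2-SVP in the gas phase. The blind forecast of 14.0 kcal/mol for the barrier in electronic energy above the complex of the two partners at ωB97M-V/def2-TZVP//B3LYP-D3(BJ)/def2-SVP in the gas phase came out 4.9 kcal/mol too low.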